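The forecaster could see the two drawn structures, the bonds that change and the method. It could see no energy, no length and no bond order.

What do the structures show? The reactant is `[O:3]=[CH:4][O:8][CH2:1][C:5]#[CH:9]`, a formate ester whose oxygen O8 is bonded to the methylene carbon C1. C1 in turn is bonded to C5, and C5 has a triple bond to the terminal carbon C9. The product is `[O:3]([C:5]1=[CH:9][CH2:1]1)[CH:4]=[O:8]`. Here the formate group is attached by its other oxygen, O3, to C5, and the carbons C1, C5 and C9 make a ring of three atoms. Between the two pictures O3-C5 forms, C1-C9 forms and O8-C1 breaks. In the drawn structures C4-O8 rises to a double bond and O3-C4 drops to a single bond. The triple bond between C5 and C9 is drawn as a double bond in the product.

How high did the forecaster put the barrier? The forecaster reasoned that no metal and no acid activates the alkyne. It thought the saddle point would look like a carbene or a charge-separated species with only hydrogens on C1 and C9 to support it. The formate group was expected to spread charge over its two oxygens and so to help somewhat. Cutting O8-C1 while bending the alkyne should, in the forecaster's view, be costly.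

Which lengths did it have in mind? The forecaster pictured the angle at C5 as strongly compressed at the saddle point, because a developing carbene centre at C9 would lean toward C1. From that it expected a C1-C9 distance between the reactant's separation and the product's bond length. For O3-C5 the forecaster argued that the new carbon-oxygen bond should pay for the breaking one, so that this distance should come close to a full bond.

How should the transition state look? The forecaster reasoned that the product should lie high above the reactant and that distortion and bond formation should be large at the saddle point. It concluded that the transition state would be late.

The data set of Grambow, Pattanaik and Green gives the saddle point and the energies at B97-D3/def2-mSVP: enthalpies in the gas phase, each side as the set optimised it. Ours, at B3LYP-D3(BJ)/def2-SVP on the set's geometries, are the bond orders (Wiberg, IAO basis), the IAO charges and any energy named at that level. The set checked that the motion of the imaginary mode fits the bonds that change, and it reports no path followed down from the saddle point.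

What is the geometry of the saddle point? The reacting atoms form a ring of six atoms. For the ring-closing carbon-carbon contact, the optimised structure has C1-C9 measuring 2.24 Å at the transition state, against C1-C9 measuring 1.54 Å in the product. The blind forecast of 2.00 Å for C1-C9 at the transition state is 0.24 Å shorter than the calculated value.

And the new carbon-oxygen bond? The calculation finds O3-C5 measuring 1.65 Å, set beside O3-C5 measuring 1.36 Å in the product. On this distance, the blind forecast of 1.55 Å for O3-C5 at the transition state is 0.10 Å shorter than the calculated value and counts as a hit.

What of the bond that breaks? The geometries show O8-C1 measuring 1.46 Å in the reactant and O8-C1 measuring 2.08 Å at the transition state.

How far has each bond changed in the picture at the saddle point? In terms of bond order, C1-C9 has made 43% of its change in bond order, and O3-C5 has made 57% of its change in bond order. For the breaking bond, O8-C1 has made 69% of its change in bond order. O8-C1 is further along than C1-C9 at the transition state. Inside the formate group the analysis gives a C4-O8 bond order of 1.59 at the transition state and an O3-C4 bond order of 1.34, and the former triple bond has a C5-C9 bond order of 2.19.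

Where does that place the transition state? Over all three, the three forming and breaking bonds have made 57% of their change in bond order on average. As to its character, the blind forecast that the transition state would be late does not hold: this is a central transition state.

What are the energies? The two sides differ by a 15.5 kcal/mol reaction energy. For the way back there is a reverse barrier above the product that comes to 36.6 kcal/mol. In the forward direction the data set has a barrier above the reactant that comes to 52.1 kcal/mol. Set against this number, the blind forecast of 65.0 kcal/mol for the barrier lies 12.9 kcal/mol over the calculated value.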